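The forecaster had the drawn structures, the bonds that change, the level, the medium and the question in front of it, and it had no number from the calculation. Here is the step as drawn: `C/[CH:2]=[CH:3]/[CH:1]=[CH2:4].C[C:8](C=O)=[CH2:7]>>C[C@@H:2]1[CH:3]=[CH:1][CH2:4][C@:8](C)(C=O)[CH2:7]1`. The step drawn here, read from left to right, is a Diels-Alder reaction. Partner A is `[CH2:4]=[CH:1]/[CH:3]=[CH:2]/C`, which bears C1, C2, C3 and C4, and partner B is `[CH2:7]=[C:8](C)C=O`, which bears C7 and C8.

In the drawing, C2 at one end of the four-carbon chain carries a methyl group, and C4 at the other end is a bare methylene end. On the other molecule, C7 is a bare methylene end, and C8 carries a methyl group and the formyl group. C2-C7 and C4-C8 are the new bonds, and they close a ring of six atoms. C1-C3 rises to a double bond, while C3-C2, C4-C1 and C8-C7 each drop to a single bond. C8 ends up quaternary in the product. The drawing pairs C4 with C8.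

The forecaster reasoned that the methyl group on C2 should raise the charge density most at C4. It expected C4 to prefer the carbon bearing no carbonyl. The forecaster judged the drawn pairing the less favourable one by orbital matching. It expected a barrier a little above that of an unsubstituted diene with an aldehyde-bearing alkene. The forecaster expected the bond to C7 to be the shorter one at the transition state. It reasoned that C7 should be the electron-poor carbon remote from the carbonyl. It thought the bond to C8 should stay long because C8 carries a methyl group and the aldehyde group. It reasoned that the polarization of the alkene should keep that bond long as well. The forecaster concluded that the transition state should be early because both forming bonds should still be long and partner A only slightly distorted.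

Now the calculation. What follows is electronic energy at ωB97M-V/def2-TZVP on geometries from B3LYP-D3(BJ)/def2-SVP in the gas phase, with each barrier counted from the separated molecules, wherever nothing else is named. The first figure for the climb is a barrier of 13.4 kcal/mol at B3LYP-D3(BJ)/def2-SVP in the gas phase, in electronic energy, above the separated molecules. The figure to weigh is a barrier of 20.0 kcal/mol at ωB97M-V/def2-TZVP//B3LYP-D3(BJ)/def2-SVP in the gas phase, in electronic energy, above the separated molecules. The blind forecast of 22.0 kcal/mol for the barrier in electronic energy above the separated molecules at ωB97M-V/def2-TZVP//B3LYP-D3(BJ)/def2-SVP in the gas phase turned out 2.0 kcal/mol too high, which counts as a hit. At the other end of the path stands the ring product, with a -41.1 kcal/mol reaction energy at ωB97M-V/def2-TZVP//B3LYP-D3(BJ)/def2-SVP in the gas phase, in electronic energy, between the separate, relaxed molecules of the two sides.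

Next comes the geometry of the saddle point, one new bond at a time. Start at the methyl-bearing end of partner A, where the calculation has C2-C7 measuring 2.07 Å at the transition state. The forecast of 2.15 Å for C2-C7 turned out 0.08 Å too long, which counts as a hit. At the bare end stands C4-C8 measuring 2.52 Å. The forecast of 2.45 Å for C4-C8 turned out 0.07 Å too short, which counts as a hit. For scale, the finished ring has C2-C7 measuring 1.55 Å at the product end of the path and C4-C8 measuring 1.55 Å.

For the last question, by bond order is meant the Wiberg bond order in the IAO basis, by charge the IAO charge, at B3LYP-D3(BJ)/def2-SVP. How far have the bonds come at the saddle point? Along the carbon chain of partner A, the optimised structure has C1-C3 with a bond order of 1.37 at the transition state, C4-C1 with a bond order of 1.56 and C3-C2 with a bond order of 1.41. On partner B stands C8-C7 with a bond order of 1.42. The new bonds show C2-C7 with a bond order of 0.46 and C4-C8 with a bond order of 0.22. C2-C7 stands at 46% of its change in bond order, and C4-C8 stands at 23% of its change in bond order. The two forming bonds have made 34% of their change in bond order on average. The blind forecast that the transition state would be early holds: the saddle point is early.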